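A sceptic begins with the drawing alone, and the reactant drawn is `CC(C)(C)[S@:5]([S:6][CH3:7])=[O:4]`. A tert-butyl group sits on S5. The same sulfur is double-bonded to O4 and single-bonded to S6, so S5 has three neighbours. S6 links S5 to C7, a methyl carbon, and H7 is one of the three hydrogens on C7. O4 carries no hydrogen. The whole step as drawn is `CC(C)(C)[S@:5]([S:6][CH3:7])=[O:4]>>[CH2:7]=[S:6].CC(C)(C)[S:5][OH:4]`. The step drawn here, read from left to right, is a syn elimination of a thiosulfinate over five centres, giving a thiocarbonyl compound and a sulfenic acid.

Reading across the arrow, H7-O4 forms, H7-C7 breaks and S6-S5 breaks. On the same reading, C7-S6 rises to a double bond and S5-O4 drops to a single bond. H7 thus has to travel from C7 to O4. What the drawing leaves open is the timing of these changes and the height of the way across. Two conventions come with every figure that is about to enter. The level is B3LYP-D3(BJ)/def2-SVP in the gas phase and the energies are given in electronic energy, unless something else is named; a barrier is counted from the minimum at the reactant end of the path. The bond orders are of Wiberg's kind, in the IAO basis and the charges are IAO charges.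

Look at H7, at O4 and at S6-S5. Where do these atoms stand near the start of the stretch in which the bonds change? 3% into the stretch of the path in which the bonds change, the electronic energy at B3LYP-D3(BJ)/def2-SVP in the gas phase stands at 2.4 kcal/mol above the minimum at the reactant end of the path; H7-O4 is 1.88 Å long (bond order 0.07), H7-C7 is 1.11 Å long (0.88), S6-S5 is 2.38 Å long (0.68).

Next comes the saddle point itself. Where does the transition state lie? The transition state comes at 55% of the stretch of the path in which the bonds change. How high is the barrier there? It comes out as a barrier of 18.1 kcal/mol in electronic energy above the minimum at the reactant end of the path at B3LYP-D3(BJ)/def2-SVP in the gas phase. Set beside it stands a barrier of 28.0 kcal/mol in electronic energy above the minimum at the reactant end of the path at ωB97M-V/def2-TZVP//B3LYP-D3(BJ)/def2-SVP in the gas phase. And how far have the bond changes come at that point? Judged by how far the bond changes have come, the transition state is late. The path runs in one stage.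

H7 is the atom shared by two of the changing bonds. Do H7-C7 and H7-O4 change together, or one after the other? Along the path H7-C7 and H7-O4 change together. Does one of the two stand ahead at the transition state? H7-C7 and H7-O4 are about equally far along at the transition state. Where along the stretch does each reach its midpoint? H7-C7 is half changed at 51% of the stretch of the path in which the bonds change, and H7-O4 is half changed at 52% of that stretch. And S6-S5, the bond between the two sulfurs? S6-S5 is half changed at 53% of that stretch.

One check remains, on H7 and C7. What is left of H7-C7 past the transition state? 74% into the stretch of the path in which the bonds change, the electronic energy at B3LYP-D3(BJ)/def2-SVP in the gas phase stands at 16.4 kcal/mol above the minimum at the reactant end of the path; H7-O4 is 1.03 Å long (bond order 0.71), H7-C7 is 1.73 Å long (0.16), S6-S5 is 2.65 Å long (0.29). The calculation finds a 14.5 kcal/mol reaction energy in electronic energy between the minima at the two ends of the path at B3LYP-D3(BJ)/def2-SVP in the gas phase. A basis as small as def2-SVP describes oxidised sulfur poorly. This step's reaction energy is better taken from ωB97M-V/def2-TZVP, which on the same geometries gives +23.1 kcal/mol.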